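Start with what sits on the reacting atoms in the drawing: `CO/[C:2](=[N:3]\C)[N-:9][N+:8]#[C:6]c1c(F)c(F)c(F)c(F)c1F>>CO[c:2]1[n:3](C)[c:6](-c2c(F)c(F)c(F)c(F)c2F)[n:8][n:9]1`. C6 carries a pentafluorophenyl ring, N3 a methyl group, and C2, the neighbour of N3, a methoxy group. What about the charges as drawn? N9 bears the formal negative charge and N8 the formal positive charge. Which bond must form? C6-N3 forms, and C6 and N3 are already linked through N8, N9 and C2, so this one new bond closes a five-membered ring. The reactant is drawn with a triple bond between N8 and C6 and a double bond between C2 and N3; in the product, both of these pairs belong to the ring.

The step drawn here, read from left to right, is a ring closure of an N-imidoyl nitrile imine to a 4H-1,2,4-triazole.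

The saddle point and the minima on both sides were optimised at B3LYP-D3(BJ)/def2-SVP, in gas phase, and every other level here is a single point on those structures. What, then, are your open questions? How high is the barrier at the geometry's own level? What does each other level do to that number? And what becomes of the reaction energy? What follows is electronic energy at B3LYP-D3(BJ)/def2-SVP in the gas phase, with each barrier counted from the minimum at the reactant end of the path, wherever nothing else is named.

Take the shifts before the barriers, beginning with the dispersion term.

At B3LYP-D3(BJ)/def2-SVP, in electronic energy, the D3(BJ) dispersion term lowers the barrier, counted from the minimum at the reactant end of the path, by 1.5 kcal/mol.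

Now a different basis set.

With B3LYP-D3(BJ)/def2-SVP as the reference, B3LYP-D3(BJ)/6-31G(d)//B3LYP-D3(BJ)/def2-SVP moves the barrier, counted from the minimum at the reactant end of the path, by no more than 0.7 kcal/mol, in electronic energy in the gas phase: the two values count as about the same.

Now a different functional along with a different basis set.

With B3LYP-D3(BJ)/def2-SVP as the reference, ωB97X-D/def2-TZVP//B3LYP-D3(BJ)/def2-SVP moves the barrier, counted from the minimum at the reactant end of the path, by no more than 0.2 kcal/mol, in electronic energy in the gas phase: the two values count as about the same.

And the barriers themselves, in the same order of levels?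

One set of structures, the saddle point and the minima on both sides as optimised at B3LYP-D3(BJ)/def2-SVP, gives a barrier in electronic energy above the minimum at the reactant end of the path in the gas phase of 5.7 kcal/mol at B3LYP-D3(BJ)/def2-SVP, 7.2 kcal/mol at B3LYP/def2-SVP, 5.0 kcal/mol at B3LYP-D3(BJ)/6-31G(d) and 5.9 kcal/mol at ωB97X-D/def2-TZVP.

Now the reaction energies, which you can read in that same order. Your starting value is a -53.3 kcal/mol reaction energy at B3LYP-D3(BJ)/def2-SVP in the gas phase, in electronic energy, between the minima at the two ends of the path. Next in the order comes a -50.5 kcal/mol reaction energy at B3LYP/def2-SVP//B3LYP-D3(BJ)/def2-SVP in the gas phase, in electronic energy, between the minima at the two ends of the path. The third entry is a -55.5 kcal/mol reaction energy at B3LYP-D3(BJ)/6-31G(d)//B3LYP-D3(BJ)/def2-SVP in the gas phase, in electronic energy, between the minima at the two ends of the path. The fourth entry is a -59.9 kcal/mol reaction energy at ωB97X-D/def2-TZVP//B3LYP-D3(BJ)/def2-SVP in the gas phase, in electronic energy, between the minima at the two ends of the path.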